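Look at the two reactants side by side before you think about any energy. The amino member is `C=[C:7]([C:6](N)=[O:1])[C:3](=C)C` and the hydroxy member is `C=[C:7]([C:6](O)=[O:1])[C:3](=C)C`. What sits where? C7 is a vinylic carbon that carries two groups: the carbonyl carbon C6 and the isopropenyl carbon C3. C6 is doubly bonded to O1, and its remaining place holds the group that varies, amino in one case and hydroxy in the other. The products are `C=[C:7]=[C:6](N)[O:1][C:3](=C)C` and `C=[C:7]=[C:6](O)[O:1][C:3](=C)C`. Set reactant and product together and you see what changes: C3-O1 forms and C7-C3 breaks. C6-O1 drops to a single bond, and C6-C7 rises to a double bond. The four atoms O1, C6, C7 and C3 make a ring of four at the transition state.

Where is the varied group relative to all this? It stands on C6. That atom is bonded to both O1 and C7, each of which takes part in a forming or breaking bond.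

What would you guess from the drawings alone? A forecaster who saw only the structures reasoned that the migrating carbon would need a nucleophilic oxygen to receive it. It reasoned that the amino group should push electron density onto O1 more strongly than the hydroxy group would. It also expected positive character to develop on C6, and it thought that the amino group would support it better. The forecaster judged that the four-membered geometry common to both members should dominate, so that the gap between the two barriers would be limited.

Now the energies, and the conventions come with them: the level is B3LYP-D3/TZVP in the gas phase and the energies are given in electronic energy, unless something else is named; a barrier is counted from the reactant as the data set optimised it on its own. The energies are the RGD1 data set's own, at B3LYP-D3/TZVP; the set assigned each saddle point to its reaction with a trained classifier and reports no path followed from any of them at a DFT level; bond orders and charges are ours, at B3LYP-D3(BJ)/def2-SVP on the data set's geometries. On the two barriers: the blind forecast that the amino member would have the lower barrier holds: the barrier in electronic energy at B3LYP-D3/TZVP in the gas phase (above the reactant as the data set optimised it on its own) for the hydroxy member, 99.3 kcal/mol, is higher than that for the amino member, 91.2 kcal/mol. For the difference itself, the calculation gives that the barrier in electronic energy at B3LYP-D3/TZVP in the gas phase (above the reactant as the data set optimised it on its own) of the hydroxy member lies 8.1 kcal/mol above that of the amino member. On the size of that gap: the blind forecast of 2.5 kcal/mol for the gap by which the amino member would lie below the other, both barriers taken in electronic energy at B3LYP-D3/TZVP in the gas phase (above the reactant as the data set optimised it on its own), came out 5.6 kcal/mol too small.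

Now look at each saddle point. A word on terms: by bond order is meant the Wiberg bond order in the IAO basis, at B3LYP-D3(BJ)/def2-SVP on the data set's geometries. How far have the two bonds at C3 come? In the calculation, at the transition state of the amino member, C7-C3 and C3-O1 are about equally far along. Setting the members side by side, the two members are about the same in the mean share of their change in bond order that the two forming and breaking bonds have made, the share of its change in bond order that C3-O1 has made and the share of its change in bond order that C7-C3 has made, all at the transition state. On the position of the saddle point, the transition state is central in both members. How evenly do the four bonds change? Here the calculation finds that the synchronicity at the transition state of the hydroxy member, 0.92, is smaller than that at the transition state of the amino member, 0.99. And for the product side, the reaction energy in electronic energy at B3LYP-D3/TZVP in the gas phase (between the molecules of the two sides, each as the data set optimised it on its own) for the hydroxy member, 52.3 kcal/mol, is higher than that for the amino member, 48.3 kcal/mol.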